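Start with the partners as drawn. `CC(=O)/[CH:2]=[N+:7](/C)[O-:9]` has an acetyl group on C2 and a methyl group on N7, and O9 sits on N7 with a formal negative charge beside the formal positive charge on N7. `C[C:6]#[C:3]c1ccco1` has the triple bond C3-C6, with a furyl ring on C3 and a methyl group on C6.

Each end of the triple bond can go to either end of the C2-N7-O9 unit, and that is the whole fork. Path 2, `CC(=O)/[CH:2]=[N+:7](/C)[O-:9].C[C:6]#[C:3]c1ccco1>>CC(=O)[C@@H:2]1[N:7](C)[O:9][C:6](C)=[C:3]1c1ccco1`, joins C2 to C3 and O9 to C6. The furyl ring ends up on the ring carbon next to C2, and the methyl group ends up on the ring carbon bonded to O9. Path 1, `CC(=O)/[CH:2]=[N+:7](/C)[O-:9].C[C:6]#[C:3]c1ccco1>>CC(=O)[C@@H:2]1[N:7](C)[O:9][C:3](c2ccco2)=[C:6]1C`, joins C2 to C6 and O9 to C3. Here the furyl ring stands on the ring carbon bonded to O9, and the methyl group stands next to C2. Two bonds form on each path, and each product is a five-membered ring. In both products C2-N7 drops to a single bond, and the former triple bond is drawn as a double bond.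

From the structures the forecaster reasoned that the acetyl group would pull electron density out of the nitrone and that the furyl ring would push electron density into the triple bond. It reasoned that the empty orbital at C2 should meet the large lobe of the filled alkyne orbital at C6, which would send O9 to C3. The forecaster argued that path 2 would put two large groups on adjacent ring carbons. The forecaster expected that path 1 would have the lower barrier. The forecaster guessed a size for the gap too.

Energies are given in electronic energy at ωB97M-V/def2-TZVP//B3LYP-D3(BJ)/def2-SVP in the gas phase and a barrier is counted from the separated molecules, unless something else is named. The blind forecast that path 1 would have the lower barrier does not hold: the barrier in electronic energy above the separated molecules at ωB97M-V/def2-TZVP//B3LYP-D3(BJ)/def2-SVP in the gas phase on path 2, 10.9 kcal/mol, is lower than that on path 1, 12.8 kcal/mol. On the size of the gap, the blind forecast of 2.5 kcal/mol for the gap by which path 1 would lie below the other, both barriers taken in electronic energy above the separated molecules at ωB97M-V/def2-TZVP//B3LYP-D3(BJ)/def2-SVP in the gas phase, came out 4.4 kcal/mol too large.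

In the calculation, the barrier in electronic energy above the separated molecules at ωB97M-V/def2-TZVP//B3LYP-D3(BJ)/def2-SVP in the gas phase of path 1 lies 1.9 kcal/mol above that of path 2. Between the two, path 2 is favoured over path 1, of the paths computed.

Now the transition states. In both, the acetyl carbonyl group is s-trans to the C2-N7 double bond, and in each the reacting atoms form a ring of five atoms. The bond orders are of Wiberg's kind, in the IAO basis, at B3LYP-D3(BJ)/def2-SVP. Taking the forming bonds of path 2, C2-C3 has made 31% of its change in bond order at the transition state of path 2, while O9-C6 has made 32% of its change in bond order. The other pairing of atoms gives its own pair of values: C2-C6 has made 36% of its change in bond order at the transition state of path 1, while O9-C3 has made 29% of its change in bond order.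

Next, the two transition states side by side: the mean share of their change in bond order that the two forming bonds have made at the transition state of path 2, 32%, and that at the transition state of path 1, 32%, are about the same. As for their position along the path, the transition state is early in both paths. Synchronicity is the other measure to check: the synchronicity at the transition state of path 1, 0.89, is smaller than that at the transition state of path 2, 1.00.

Now the two products: the reaction energy in electronic energy between the separate, relaxed molecules of the two sides at ωB97M-V/def2-TZVP//B3LYP-D3(BJ)/def2-SVP in the gas phase on path 2, -53.3 kcal/mol, is lower than that on path 1, -49.7 kcal/mol. Then the barriers at the level of the geometries: the barrier in electronic energy above the separated molecules at B3LYP-D3(BJ)/def2-SVP in the gas phase on path 2, 7.3 kcal/mol, is lower than that on path 1, 8.8 kcal/mol.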